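The forecaster saw the structures, the bonds that change, the level and the medium. It saw no number from the calculation. The reaction as drawn is `CC(=O)N[c:5]1o[cH:1][cH:4][cH:7]1.c1coc(C[CH:8]=[O:6])c1>>CC(=O)N[C@:5]12O[C@H:1]([CH:4]=[CH:7]1)[C@H:8](Cc1ccco1)[O:6]2`.

As drawn, from left to right, this step is a hetero-Diels-Alder reaction of a diene with a heterodienophile.

Partner A is `CC(=O)N[c:5]1[cH:7][cH:4][cH:1]o1`, which bears C1, C4, C5 and C7, and partner B is `[O:6]=[CH:8]Cc1ccco1`, which bears O6 and C8. The five-membered ring of partner A holds four carbon atoms and one oxygen atom. The acetamido group stands on C5, which is bonded to the ring oxygen and to C7. C1 carries only hydrogen and is bonded to the same ring oxygen and to C4. In partner B, C8 is the carbonyl carbon and O6 its oxygen, and a methylene group links C8 to a second five-membered ring. Two bonds form, C1-C8 and C5-O6. C4-C7 rises to a double bond, and C1-C4, C7-C5 and C8-O6 each drop to a single bond.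

What should a reader of these structures have looked for? The forecaster reasoned that the acetamido group should make the ring electron-rich and polarize the reaction. It expected the electrophilic carbon C8 to bond to the unsubstituted end, C1. O6 was expected to stay weakly engaged at the transition state. The forecaster argued that the ring would have to give up its stabilization and that a carbonyl group would be a reluctant partner. It expected the acetamido group to ease that cost in part. From this the forecaster guessed a figure for the barrier. It also guessed a length for each forming bond, with C5-O6 expected to be the longer one. The forecaster reasoned that the stronger bond should be partly formed and the weaker one scarcely started. It concluded that the transition state would be central.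

How does the step stand in energy? Energies are given in electronic energy at ωB97M-V/def2-TZVP//B3LYP-D3(BJ)/def2-SVP in the gas phase and a barrier is counted from the separated molecules, unless something else is named. Over the whole step, the calculation arrives at a reaction energy of -4.3 kcal/mol in electronic energy between the separate, relaxed molecules of the two sides at ωB97M-V/def2-TZVP//B3LYP-D3(BJ)/def2-SVP in the gas phase.

What does it cost to reach the saddle point? The 34.1 kcal/mol of electronic energy to distort partner A, the 26.2 kcal/mol of electronic energy to distort partner B and the electronic interaction energy of -45.1 kcal/mol between them add up to the barrier of 15.2 kcal/mol in electronic energy above the separated molecules at B3LYP-D3(BJ)/def2-SVP in the gas phase. And how high is the climb across the methods? On the geometries optimised at B3LYP-D3(BJ)/def2-SVP, the saddle point's and those of the minima on both sides, the barrier in electronic energy above the separated molecules in the gas phase comes to 15.2 kcal/mol at B3LYP-D3(BJ)/def2-SVP, 24.6 kcal/mol at B3LYP/6-31G(d), 14.5 kcal/mol at PBE0-D3(BJ)/def2-TZVP, 19.5 kcal/mol at ωB97X-D/def2-TZVP and 16.7 kcal/mol at ωB97M-V/def2-TZVP. The blind forecast of 21.0 kcal/mol for the barrier in electronic energy above the separated molecules at ωB97M-V/def2-TZVP//B3LYP-D3(BJ)/def2-SVP in the gas phase turned out 4.3 kcal/mol too high.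

Which pairing of frontier orbitals lies closer? The calculation places the HOMO of partner A at -5.9 eV at B3LYP-D3(BJ)/def2-SVP and the LUMO of partner B at -0.9 eV at B3LYP-D3(BJ)/def2-SVP. The gap from the HOMO of partner B to the LUMO of partner A at B3LYP-D3(BJ)/def2-SVP, 5.9 eV, is larger than the gap from the HOMO of partner A to the LUMO of partner B at B3LYP-D3(BJ)/def2-SVP, 4.9 eV.

Now the geometry of the path. The path runs in one stage. The carbon-carbon bond comes to a C1-C8 distance of 1.57 Å at the product end of the path, by way of a C1-C8 distance of 1.75 Å at the transition state. The forecast of 2.02 Å for C1-C8 turned out 0.27 Å too long.

The new carbon-oxygen bond shows a C5-O6 distance of 1.48 Å at the product end of the path and a C5-O6 distance of 2.12 Å at the transition state. The forecast of 2.55 Å for C5-O6 turned out 0.43 Å too long.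

Next come the electrons. The bond orders are of Wiberg's kind, in the IAO basis and the charges are IAO charges, at B3LYP-D3(BJ)/def2-SVP. Partner A has given up 0.38 e of charge at the transition state, and partner B has taken up 0.38 e of charge at the transition state. The carbonyl oxygen runs from -0.38 e on O6 at the reactant end of the path to -0.58 e on O6 at the transition state. The carbonyl carbon runs from 0.28 e on C8 at the reactant end of the path to 0.14 e on C8 at the transition state.

How far have the bonds come at the saddle point? The optimised structure shows a C1-C8 bond order of 0.70 and a C5-O6 bond order of 0.27, with a C4-C7 bond order of 1.65, a C1-C4 bond order of 1.14 and a C7-C5 bond order of 1.18 in the ring. The carbonyl unit shows a C8-O6 bond order of 1.28. C1-C8 stands at 74% of its change in bond order, and C5-O6 stands at 32% of its change in bond order. On average the two forming bonds stand at 53% of their change in bond order. The blind forecast that the transition state would be central holds: this is a central transition state.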